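Let us start at the board with `COC(=O)C[N+:3](=[CH2:9])[O-:8].C1CC1[CH:1]=[CH2:4]>>COC(=O)C[N:3]1[CH2:9][C@H:1](C2CC2)[CH2:4][O:8]1`. N3 carries an ester group on a methylene arm, a formal positive charge, the oxygen O8 with its formal negative charge, and a double bond to C9, a bare methylene end. On the alkene, C1 bears the cyclopropyl group and C4 is a bare methylene end.

As drawn, from left to right, this step is a 1,3-dipolar cycloaddition of a nitrone to an alkene.

C9-C1 forms and O8-C4 forms, which closes a ring of five atoms: N3, C9, C1, C4 and O8. C9-N3 drops to a single bond, and C1-C4 drops to a single bond.

How high should the climb be? The forecaster judged the reacting end of the dipole small and plain. It expected the ester group to have only a weak effect on the dipole. It thought the cyclopropyl group would do little to activate the double bond. It reasoned that the small end at C9 would keep the barrier toward the bottom of the range it had in mind. The forecaster reasoned that two pi bonds would become two sigma bonds, and it expected the step to release energy on that account.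

Before any number goes up, we agree on the setting, unless another is named: electronic energy, ωB97M-V/def2-TZVP//B3LYP-D3(BJ)/def2-SVP, the gas phase, with a barrier measured from the separated molecules. The transition state in the calculation is the exo one, with a ring of five reacting atoms. For this saddle point the calculation gives a 13.4 kcal/mol barrier at ωB97M-V/def2-TZVP//B3LYP-D3(BJ)/def2-SVP in the gas phase, in electronic energy, above the separated molecules. The blind forecast of 13.5 kcal/mol for the barrier in electronic energy above the separated molecules at ωB97M-V/def2-TZVP//B3LYP-D3(BJ)/def2-SVP in the gas phase was 0.1 kcal/mol too high, which counts as a hit.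

Now we walk through the kinds of energy. Zero-point energy enters next, and we write down a 15.1 kcal/mol barrier at ωB97M-V/def2-TZVP//B3LYP-D3(BJ)/def2-SVP in the gas phase, in electronic energy with zero-point energy, above the separated molecules. In enthalpy the entry on the board is a 14.4 kcal/mol barrier at ωB97M-V/def2-TZVP//B3LYP-D3(BJ)/def2-SVP in the gas phase, in enthalpy, above the separated molecules. Free energy brings a 28.3 kcal/mol barrier at ωB97M-V/def2-TZVP//B3LYP-D3(BJ)/def2-SVP in the gas phase, in free energy (harmonic, 1 atm), above the separated molecules. The treatment after Grimme places each vibration's entropy between that of a harmonic oscillator and that of a free rotor, the softer the vibration the closer to the rotor, and it leaves zero-point energy and enthalpy harmonic. With that treatment we arrive at a 28.9 kcal/mol barrier at ωB97M-V/def2-TZVP//B3LYP-D3(BJ)/def2-SVP in the gas phase, in free energy (low modes after Grimme, 1 atm), above the separated molecules. On the standard-state side we note a 26.4 kcal/mol barrier at ωB97M-V/def2-TZVP//B3LYP-D3(BJ)/def2-SVP in the gas phase, in free energy (harmonic, 1 M), above the separated molecules. Both changes at once leave us with a 27.0 kcal/mol barrier at ωB97M-V/def2-TZVP//B3LYP-D3(BJ)/def2-SVP in the gas phase, in free energy (low modes after Grimme, 1 M), above the separated molecules.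

We turn to the functionals and basis sets. Level after level on the same structures (the saddle point and the minima on both sides, from B3LYP-D3(BJ)/def2-SVP), the barrier in electronic energy above the separated molecules in the gas phase reads 7.7 kcal/mol at B3LYP-D3(BJ)/def2-SVP, 12.8 kcal/mol at B3LYP-D3(BJ)/def2-TZVP, 6.8 kcal/mol at PBE0-D3(BJ)/def2-SVP, 10.3 kcal/mol at ωB97X-D/def2-SVP and 13.4 kcal/mol at ωB97M-V/def2-TZVP. Taking the shifts one at a time, in electronic energy in the gas phase, the change from B3LYP-D3(BJ)/def2-SVP to B3LYP-D3(BJ)/def2-TZVP//B3LYP-D3(BJ)/def2-SVP raises the barrier, counted from the separated molecules, by 5.1 kcal/mol. We add that in electronic energy in the gas phase, the change from B3LYP-D3(BJ)/def2-SVP to ωB97X-D/def2-SVP//B3LYP-D3(BJ)/def2-SVP raises the barrier, counted from the separated molecules, by 2.6 kcal/mol. The remaining entry tells us that in electronic energy in the gas phase, the change from B3LYP-D3(BJ)/def2-SVP to PBE0-D3(BJ)/def2-SVP//B3LYP-D3(BJ)/def2-SVP moves the barrier, counted from the separated molecules, by 0.9 kcal/mol: the two values count as about the same.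

Last come the solvents, each through two continuum models. We begin by noting that at B3LYP-D3(BJ)/def2-SVP, in electronic energy, a conductor-like polarizable continuum model of acetonitrile in place of the gas phase raises the barrier, counted from the separated molecules, by 3.7 kcal/mol. The second model of the same solvent tells us that at B3LYP-D3(BJ)/def2-SVP, in electronic energy, the SMD (solvation model based on density) continuum model of acetonitrile in place of the gas phase raises the barrier, counted from the separated molecules, by 3.5 kcal/mol. Turning to the other solvent, at B3LYP-D3(BJ)/def2-SVP, in electronic energy, a conductor-like polarizable continuum model of toluene in place of the gas phase raises the barrier, counted from the separated molecules, by 1.9 kcal/mol. Its second model adds that at B3LYP-D3(BJ)/def2-SVP, in electronic energy, the SMD (solvation model based on density) continuum model of toluene in place of the gas phase raises the barrier, counted from the separated molecules, by 2.2 kcal/mol.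

We end on where the step leads. The path yields a reaction energy of -23.0 kcal/mol at B3LYP-D3(BJ)/def2-SVP in the gas phase, in electronic energy, between the minima at the two ends of the path. We then write a reaction energy of -29.2 kcal/mol at ωB97M-V/def2-TZVP//B3LYP-D3(BJ)/def2-SVP in the gas phase, in electronic energy, between the minima at the two ends of the path. Our board closes with a reaction energy of -34.9 kcal/mol at ωB97M-V/def2-TZVP//B3LYP-D3(BJ)/def2-SVP in the gas phase, in electronic energy, between the separate, relaxed molecules of the two sides. The blind forecast of -33.0 kcal/mol for the reaction energy in electronic energy between the separate, relaxed molecules of the two sides at ωB97M-V/def2-TZVP//B3LYP-D3(BJ)/def2-SVP in the gas phase was 1.9 kcal/mol too high, which counts as a hit.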